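Bonds to make and break in `C[C:1](=[O:6])[N:4](C)[Si:8](C)(C)c1cccnc1>>C/[C:1]([O:6][Si:8](C)(C)c1cccnc1)=[N:4]\C`: Si8-O6 forms, Si8-N4 breaks. The step drawn here, read from left to right, is a 1,3-shift of a silyl group from nitrogen to oxygen.

Notes on the reactant. It is an acetamide with silicon on its nitrogen. C1 is the carbonyl carbon: it carries a methyl group, a double bond to O6 and a single bond to N4. N4 has three single bonds, one each to C1, a methyl group and Si8. O6 is bonded to C1 alone. Si8 is a four-coordinate silicon: apart from N4, it bears two methyl groups and a pyridine ring. That ring is six-membered with one ring nitrogen, and it is attached through a ring carbon separated from the ring nitrogen by one other ring carbon. None of the ring atoms is labelled, and the ring takes no part in the bond changes as drawn. Neither structure carries a formal charge, and no bond to hydrogen changes.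

The reacting chain is O6, C1 and N4, with silicon bonded to N4 at one end of it in the reactant and to O6 at the other end in the product. Two further changes go with the silicon bonds: N4-C1 rises to a double bond, and C1-O6 drops to a single bond. Reactant and product are isomers.

The product is a silyl imidate. O6 now bears Si8 and has a single bond to C1, and N4 bears its methyl group and a double bond to C1. C1 keeps its methyl group, and silicon keeps its two methyl groups and the pyridine ring.

The geometries come from B3LYP-D3(BJ)/def2-SVP; the barriers, electronic energies in the gas phase, count from the reactant at its lowest located minimum. From M06-2X/def2-TZVP to ωB97M-V/def2-TZVP this step's barrier goes from 16.0 kcal/mol to 14.7 kcal/mol: by -1.3 kcal/mol. Eight of ten of the 92 steps of its class computed alike show a move between -1.7 kcal/mol and -0.8 kcal/mol, with a median of -1.3 kcal/mol: this step lies inside that span. The barrier at M06-2X/def2-TZVP with the class's median added came within 0.5 kcal/mol of the barrier at ωB97M-V/def2-TZVP in eight of ten or more of these steps: allow for as much on a next step of the class. On this step itself 16.0 kcal/mol with the median added gives 14.7 kcal/mol, 0.0 kcal/mol from the 14.7 kcal/mol at ωB97M-V/def2-TZVP: within that allowance; without the median added the miss is 1.3 kcal/mol; this step is itself among the 92 steps counted.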